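On seeing `C/[C:6](N)=[C:8](C)/[CH:3]=[CH:5]/N` beside `C[C:8]1=[CH:3][CH:5](N)[C:6]1(C)N`, the forecaster thought of a four-electron ring closure in which the two ends of the diene chain turn toward each other. The drawn structures say this much to anyone. The chain runs from C6 through C8 and C3 to C5. C6 carries a methyl group and an amino group, C8 a methyl group, and C5 an amino group. In the product C6-C5 forms, so a ring of four carbon atoms closes. C6-C8 drops to a single bond, C3-C5 drops to a single bond, and C8-C3 rises to a double bond.

The forecaster reasoned that the small ring with one double bond should lie above the open conjugated diene in energy. It reasoned that this cost would be passed on to the transition state, which should therefore lie toward the ring side of the path. On the barrier, the forecaster argued that the lone pairs of the two amino groups could steady the partly formed bond, so the barrier should come down somewhat from that of a bare diene. The forecaster thought that gathering the methyl and amino groups around a four-membered ring would cost energy in return. It expected the two effects to cancel roughly, so the barrier should stay close to that of an unsubstituted closure. For the new bond, the forecaster pictured a compact arrangement, with the two ends closer than a mere contact would allow yet short of a full single bond. It reasoned that an energetically costly closure should tighten this distance a little. The forecaster judged that such a distance would be past the midpoint between open chain and ring.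

In the calculation, the path runs in one stage, and the reacting atoms form a ring of four atoms at the saddle point, which has a single imaginary frequency of 404i cm-1. The geometry there shows C6-C5 at 2.18 Å at the transition state, and the ring itself has C6-C5 at 1.60 Å at the product end of the path. For the electronic description, charges are IAO charges and bond orders are Wiberg bond orders in the IAO basis, at B3LYP-D3(BJ)/def2-SVP. The calculation gives a C6-C5 bond order of 0.45 at the transition state, and C6-C5 has made 47% of its change in bond order. Along the rest of the chain it gives a C6-C8 bond order of 1.23, a C8-C3 bond order of 1.55 and a C3-C5 bond order of 1.26. The charges at the two ends are 0.11 e on C6 at the reactant end of the path and -0.04 e on C5. At the saddle point the calculation gives 0.09 e on C6 at the transition state and -0.04 e on C5.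

The energies need a convention: unless something else is named, an energy here is an electronic energy at ωB97M-V/def2-TZVP on geometries from B3LYP-D3(BJ)/def2-SVP in the gas phase, and a barrier is counted from the minimum at the reactant end of the path. The calculation gives a 40.3 kcal/mol barrier in electronic energy above the minimum at the reactant end of the path at ωB97M-V/def2-TZVP//B3LYP-D3(BJ)/def2-SVP in the gas phase. For the ring against the open chain it gives a reaction energy of 9.2 kcal/mol in electronic energy between the minima at the two ends of the path at ωB97M-V/def2-TZVP//B3LYP-D3(BJ)/def2-SVP in the gas phase.

On the barrier: the blind forecast of 40.0 kcal/mol for the barrier in electronic energy above the minimum at the reactant end of the path at ωB97M-V/def2-TZVP//B3LYP-D3(BJ)/def2-SVP in the gas phase came out 0.3 kcal/mol too low, which counts as a hit. On the length of the new bond: the blind forecast of 2.12 Å for C6-C5 at the transition state came out 0.06 Å too short, which counts as a hit. On the position of the saddle point along the path: the blind forecast that the transition state would be late does not hold: this is a central transition state.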